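The azide `C=C[N:8]=[N+:6]=[N-:2]` carries a vinyl group on N8, while N6 stands in the middle of the nitrogen chain and N2 at its unsubstituted end. The alkyne `Brc1ccc([C:1]#[CH:4])cc1` has a para-bromophenyl ring on C1, and C4 bears a hydrogen. C1 and C4 are joined by a triple bond. The two molecules can meet in two orientations.

The substituted carbon at substituted nitrogen path is drawn as `C=C[N:8]=[N+:6]=[N-:2].Brc1ccc([C:1]#[CH:4])cc1>>C=C[n:8]1[n:6][n:2][cH:4][c:1]1-c1ccc(Br)cc1`. Here N8-C1 and N2-C4 form, and the product `C=C[n:8]1[n:6][n:2][cH:4][c:1]1-c1ccc(Br)cc1` has the vinyl group and the aryl ring on the neighbouring ring atoms N8 and C1. The substituted carbon at terminal nitrogen path is drawn as `C=C[N:8]=[N+:6]=[N-:2].Brc1ccc([C:1]#[CH:4])cc1>>C=C[n:8]1[n:6][n:2][c:1](-c2ccc(Br)cc2)[cH:4]1`. Here N8-C4 and N2-C1 form, and in the product `C=C[n:8]1[cH:4][c:1](-c2ccc(Br)cc2)[n:2][n:6]1` the ring atom C4, with its hydrogen, stands between N8 and C1. Each product holds a five-membered ring of three nitrogen atoms and two carbon atoms.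

From these structures the forecaster expected a contest between two influences. It reasoned that the vinyl group should make N8 somewhat less nucleophilic, and so mistook N2 for the more electron-rich end of the azide, which is in fact the substituted nitrogen N8. The forecaster thought that the aryl ring should polarise the triple bond and make C4 the more electrophilic site. The substituted carbon at substituted nitrogen path would then pair N2 with C4, a match expected to be favourable on that mistaken view of the azide. That same path would bring the aryl ring and the vinyl group into proximity at some cost. On the substituted carbon at terminal nitrogen path the two groups should sit across the ring from each other, and on the same view the electronic match would be less ideal. The forecaster reasoned that keeping the aryl ring away from the vinyl group would outweigh the electronic preference. The forecaster judged that the substituted carbon at terminal nitrogen path would have the lower barrier, and it thought that a gap of definite size would separate the two.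

What follows is electronic energy at ωB97M-V/def2-TZVP on geometries from B3LYP-D3(BJ)/def2-SVP in the gas phase, with each barrier counted from the separated molecules, wherever nothing else is named. The blind forecast that the substituted carbon at terminal nitrogen path would have the lower barrier does not hold: the barrier in electronic energy above the separated molecules at ωB97M-V/def2-TZVP//B3LYP-D3(BJ)/def2-SVP in the gas phase on the substituted carbon at terminal nitrogen path, 21.4 kcal/mol, is higher than that on the substituted carbon at substituted nitrogen path, 19.9 kcal/mol. As for the size of the separation, the blind forecast of 1.2 kcal/mol for the gap by which the substituted carbon at terminal nitrogen path would lie below the other, both barriers taken in electronic energy above the separated molecules at ωB97M-V/def2-TZVP//B3LYP-D3(BJ)/def2-SVP in the gas phase, came out 2.7 kcal/mol too large. The substituted carbon at substituted nitrogen path is favoured over the substituted carbon at terminal nitrogen path, of the paths computed, and the barrier in electronic energy above the separated molecules at ωB97M-V/def2-TZVP//B3LYP-D3(BJ)/def2-SVP in the gas phase of the substituted carbon at substituted nitrogen path lies 1.5 kcal/mol below that of the substituted carbon at terminal nitrogen path.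

The next question concerns the build of the two transition states. By bond order is meant the Wiberg bond order in the IAO basis, by charge the IAO charge, at B3LYP-D3(BJ)/def2-SVP. The transition state is early in both paths. The two paths are about the same in the mean share of their change in bond order that the two forming bonds have made and the charge on N2, all at the transition state. Turning to the balance between the two forming bonds, the synchronicity at the transition state of the substituted carbon at terminal nitrogen path, 0.97, is larger than that at the transition state of the substituted carbon at substituted nitrogen path, 0.86. At the transition state of the substituted carbon at terminal nitrogen path, N8-C4 and N2-C1 are about equally far along.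

The charges on the atoms that form the new bonds can be set side by side. The reacting atoms carry -0.18 e on N8 at the transition state of the substituted carbon at substituted nitrogen path, 0.00 e on C1 and -0.21 e on C4. The counterpart structure carries -0.16 e on N8 at the transition state of the substituted carbon at terminal nitrogen path, -0.17 e on C4 and -0.05 e on C1.

Now the product side. The reaction energy in electronic energy between the separate, relaxed molecules of the two sides at ωB97M-V/def2-TZVP//B3LYP-D3(BJ)/def2-SVP in the gas phase on the substituted carbon at terminal nitrogen path, -73.1 kcal/mol, is lower than that on the substituted carbon at substituted nitrogen path, -70.6 kcal/mol. Finally, the barrier in electronic energy above the separated molecules at B3LYP-D3(BJ)/def2-SVP in the gas phase on the substituted carbon at substituted nitrogen path, 13.5 kcal/mol, is lower than that on the substituted carbon at terminal nitrogen path, 15.2 kcal/mol.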